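How high a barrier stands between this aryl radical and its ring-closed product? Take the drawing as your guide: `c1c(-c2cc(cc([c:2]2)N(C(c2ccco2)=O)C[CH:3]=[CH2:7])-c2c(n(oc2C)C)=O)c(OCC)ccc1C(C)=O>>o1c(C(N2c3cc(cc(-c4c(OCC)ccc(C(=O)C)c4)[c:2]3[CH2:7][CH:3]C2)-c2c(C)on(c2=O)C)=O)ccc1`. Read the left side with me. C2 is the radical carbon, a ring carbon with no hydrogen. What stands beside it? One neighbouring ring carbon bears a phenyl ring with ethoxy and acetyl groups. The other bears the nitrogen, and that nitrogen holds two groups: a carbonyl group carrying a furan ring, and the allyl group. In the allyl group, C3 and C7 share the double bond, and C7 is the terminal methylene carbon.

Now compare the right side. What must change? C7-C2 forms, and no drawn bond breaks. C7-C3 drops to a single bond, and you find the unpaired electron on C3, inside the new ring. The reaction is a six-membered ring closure by an aryl radical onto an allyl group.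

So what does the transition state look like? How far apart are the two carbons that must bond, and how much has the double bond stretched? You read a C7-C2 distance of 2.34 Å in the transition state, beside C7-C3 measuring 1.34 Å in the transition structure. Against that stands a C7-C3 distance of 1.32 Å at the path's start. The new ring carries a C7-C2 length of 1.51 Å in the path's last minimum and a C7-C3 distance of 1.49 Å at the end of the path.

Now to the energies: barriers start from the minimum on the reactant side, as gas-phase free energy (Grimme's treatment of low modes, at 298 K and 1 atm). Both geometries and energies were produced by a neural network potential, OrbMol v2. So how high is it? The calculation returns a barrier that comes to 5.6 kcal/mol. And where does the step finish? You are looking at a -38.1 kcal/mol reaction energy between the minima at either end. The path started from one initial conformer. The potential approximates ωB97M-V with def2-TZVPD.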